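Here is today's reaction, and I want you to read it from left to right: `O=C1C(=CC(=O)c2cccc(c12)O)n1cc(nn1)[C@](CC(C)C)(C)[OH:6].[n+:8]1(ccc(cc1)N(C)C)[C:1](=O)C.[C:3](=O)([O-:9])C>>C1(C(c2c(C(=O)C=1)cccc2O)=O)n1cc(nn1)[C@@](CC(C)C)([O:6][C:1](C)=O)C.O=[C:3]([OH:9])C.c1c[n:8]ccc1N(C)C`. The forecaster thought first of the acetyl dimethylaminopyridinium as a very strong electrophile with a good leaving group. The forecaster had the structures, the changing bonds, the method and what was asked, and no number. The change drawn is an acyl transfer from an acyl pyridinium ion to an alcohol, with a carboxylate taking the proton.

Read the drawing with me. N8 carries the positive charge and is bonded to the acetyl carbon C1. O9 of the acetate carries the negative charge, and H6 sits on the hydroxyl oxygen O6 of the substrate. O6-C1 and H6-O9 form, while C1-N8 and O6-H6 break.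

How high should the barrier be? The forecaster argued that the dimethylamino group should temper the electrophile somewhat. It expected acetate in the gas phase to be a strong base and to give effective help with H6. The forecaster judged O6 to sit on a tertiary centre bearing a methyl group, an isobutyl group and the triazole ring. It thought the triazole ring mildly electron withdrawing and the oxygen less nucleophilic for that reason. The approach of O6 to C1 should cost some energy. The forecaster also pictured the reactants as a tightly bound ion pair that would have to reorganise. From these points it concluded on one figure for the barrier.

And the transition state? The forecaster reasoned that the alcohol should become much more acidic as O6 bonds to the cationic acyl carbon. It expected H6 to sit closer to O9 than to O6. It expected O6-C1 to be substantially developed and longer than a normal single bond. The forecaster argued that the tertiary centre would keep that bond from shortening further.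

Now, what does the calculation say? The neural network potential OrbMol v2 supplied both energies and geometries. The potential stands in for ωB97M-V with def2-TZVPD. Every electronic energy carries a correction from a small network trained on related steps at the potential's target DFT level. One convention before any energy: gas-phase electronic energy is meant, measured from the reactant-side minimum; at the start of the path the molecules lie together as one complex.

So how high is the climb? The reactants face a 20.9 kcal/mol barrier. The blind guess of 14.0 kcal/mol for the barrier proved 6.9 kcal/mol too low. The step as a whole comes with a reaction energy of -5.9 kcal/mol, between the two end minima, where the products lie together as one complex. Only one starting conformer and arrangement of the partners was followed.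

Begin with the bonds that break. The calculation places a C1-N8 distance of 1.46 Å at the reactant end of the path beside C1-N8 at 1.56 Å at the transition state. For the hydroxyl group, you find O6-H6 at 0.99 Å at the start of the path beside O6-H6 at 1.46 Å at the saddle.

What about bond orders? Bond orders are of Wiberg's kind, taken from GFN2-xTB. The saddle point has C1-N8 with a bond order of 0.77 at the transition state and O6-H6 with a bond order of 0.20, and the acetate shows C3-O9 with a bond order of 1.30.

Now for the bonds that form. Between the alcohol oxygen and the acetyl carbon, the computed saddle point has O6-C1 with a bond order of 0.45 and an O6-C1 distance of 1.84 Å at the saddle point. The forecast of 1.70 Å for O6-C1 turned out 0.14 Å too short. The ester in the product has an O6-C1 separation of 1.33 Å in the path's last minimum.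

Where is the proton? On the acetate side, the product has H6-O9 of length 0.99 Å at the path's end. The saddle point has H6-O9 with a bond order of 0.62 at the transition state and an H6-O9 distance of 1.07 Å in the transition structure. The forecast of 1.12 Å for H6-O9 ended up 0.05 Å too long. Electronic energies include no zero-point energy, while a hydrogen moves in this step. Not drawn is a hydrogen bond at the start and at the transition state, from a hydroxyl hydrogen of the substrate that stays on its atom to a carboxylate oxygen of the acetate (one bond from C3). Not drawn is a hydrogen bond at the end, from the former H6 to a carbonyl oxygen (one bond from C1). At the end of this path the pyridine has left the carbon; a shallow tetrahedral adduct on the way is not ruled out at the reference level.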